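What do the drawn structures alone say? In `C[Si](C)(C)C[C@@H:9]([C:2]#[CH:5])[O:7][CH:4]=[CH2:6]` the carbon C9 carries three things: a methylene that bears a trimethylsilyl group, the terminal alkyne C2-C5, and the oxygen O7 of a vinyl ether. The vinyl part is unsubstituted, and so is the alkyne end. To reach `C[Si](C)(C)C[CH:9]=[C:2]=[CH:5][CH2:6][CH:4]=[O:7]`, C6-C5 forms and O7-C9 breaks. C4-O7 rises to a double bond, C9-C2 rises to a double bond, C2-C5 drops from a triple to a double bond, and C6-C4 drops to a single bond. The reacting atoms form a ring of six atoms at the transition state.

How high should the climb be? The forecaster reasoned that an alkyne would cost extra against the allyl case, since the linear triple bond would have to bend and would end as a cumulated allene. It thought that the silicon next to C9 could steady developing positive character at that carbon, so the barrier should be trimmed somewhat. For the reaction energy, the forecaster argued that the new carbonyl double bond should pull the product below the reactant, but that the allene would take back part of that drive.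

Before any value means something, its convention has to be known: barriers are counted from the reactant at its lowest located minimum; unless something else is named they are given in electronic energy, in the gas phase, at ωB97M-V/def2-TZVP//B3LYP-D3(BJ)/def2-SVP. Under that convention the saddle point shows a 30.8 kcal/mol barrier in electronic energy above the reactant at its lowest located minimum at ωB97M-V/def2-TZVP//B3LYP-D3(BJ)/def2-SVP in the gas phase. The blind forecast of 30.0 kcal/mol for the barrier in electronic energy above the reactant at its lowest located minimum at ωB97M-V/def2-TZVP//B3LYP-D3(BJ)/def2-SVP in the gas phase was 0.8 kcal/mol too low, which counts as a hit. On the energy of the two sides: the blind forecast of -12.0 kcal/mol for the reaction energy in electronic energy between the separate, relaxed molecules of the two sides at ωB97M-V/def2-TZVP//B3LYP-D3(BJ)/def2-SVP in the gas phase was 7.9 kcal/mol too high.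

Which kind of energy is meant? With the vibrations' lowest level counted in, going from electronic energy to electronic energy with zero-point energy at B3LYP-D3(BJ)/def2-SVP in the gas phase lowers the barrier, counted from the reactant at its lowest located minimum, by 1.8 kcal/mol. Next comes the thermal content: going from electronic energy to enthalpy at B3LYP-D3(BJ)/def2-SVP in the gas phase lowers the barrier, counted from the reactant at its lowest located minimum, by 2.0 kcal/mol. The free energy of activation is the free-energy gap between saddle point and reactant, the quantity that enters a rate expression. For this step the calculation finds a 28.9 kcal/mol barrier in free energy (harmonic, 1 atm) above the reactant at its lowest located minimum at ωB97M-V/def2-TZVP//B3LYP-D3(BJ)/def2-SVP in the gas phase. With the soft vibrations handled differently, it is a 29.1 kcal/mol barrier in free energy (low modes after Grimme, 1 atm) above the reactant at its lowest located minimum at ωB97M-V/def2-TZVP//B3LYP-D3(BJ)/def2-SVP in the gas phase. At the other standard state the result is a 28.9 kcal/mol barrier in free energy (harmonic, 1 M) above the reactant at its lowest located minimum at ωB97M-V/def2-TZVP//B3LYP-D3(BJ)/def2-SVP in the gas phase.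

What does the choice of level do on fixed geometries? Side by side, on the geometries optimised at B3LYP-D3(BJ)/def2-SVP, the saddle point's and those of the minima on both sides, the barrier in electronic energy above the reactant at its lowest located minimum in the gas phase comes to 26.5 kcal/mol at B3LYP-D3(BJ)/def2-SVP, 24.7 kcal/mol at B3LYP/6-31G(d), 24.5 kcal/mol at B3LYP-D3(BJ)/def2-TZVP, 31.6 kcal/mol at M06-2X/6-311+G(d,p) and 30.8 kcal/mol at ωB97M-V/def2-TZVP. Against the geometry's own level, in electronic energy in the gas phase, the change from B3LYP-D3(BJ)/def2-SVP to M06-2X/6-311+G(d,p)//B3LYP-D3(BJ)/def2-SVP raises the barrier, counted from the reactant at its lowest located minimum, by 5.1 kcal/mol. And the surroundings? For the one solvent, going from the gas phase to the SMD (solvation model based on density) continuum model of toluene at B3LYP-D3(BJ)/def2-SVP, in electronic energy, moves the barrier, counted from the reactant at its lowest located minimum, by 1.0 kcal/mol, which counts as about the same. For the other, going from the gas phase to the SMD (solvation model based on density) continuum model of acetonitrile at B3LYP-D3(BJ)/def2-SVP, in electronic energy, moves the barrier, counted from the reactant at its lowest located minimum, by 0.7 kcal/mol, which counts as about the same.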